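What has to change to get from one side to the other in `C=[N:6]/C(O)=[C:3](/C)[C:9](=C)C>>C=[N+:6](/C(O)=[C-:3]/C)[C:9](=C)C`?

The steps classed with this one are steps that start from one molecule, taken from two public data sets and computed anew; they share one pattern of bonds with it: a carbon-nitrogen bond forms and a carbon-carbon bond breaks. The class takes in which changing bonds share an atom and leaves out all else in a structure; in size the members go up to 10 non-hydrogen atoms.

Two bonds change: C9-N6 forms and C3-C9 breaks, and C9 is the atom they share. The reactant is a neutral open chain with three double bonds. At one end, a methylene carbon is double-bonded to N6. N6 has a single bond to a carbon that carries a hydroxyl group, and that carbon is double-bonded to C3. Besides this double bond, C3 carries a methyl group and C9. C9 in turn carries a methyl group and a methylene end joined by a double bond. The carbon with the hydroxyl group stands between N6 and C3. In the product, N6 bears three carbons, namely the methylene carbon, the hydroxyl-bearing carbon and C9, along with a formal positive charge. C3 bears the methyl group, its double bond to the hydroxyl-bearing carbon and a formal negative charge.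

In this class one molecule passes through the saddle point; its barriers here are measured from the minimum at the reactant end of the path, at B3LYP-D3(BJ)/def2-SVP, gas phase, on that level's own geometries and harmonic frequencies. Vibrations keep half a quantum each even at absolute zero: the zero-point energy; its change on the way to the saddle point goes into the barrier. With zero-point energy the barrier of this step reads 78.4 kcal/mol, in electronic energy 81.5 kcal/mol: they differ by the correction, -3.1 kcal/mol. 250 steps counted for the class: a median correction of -2.1 kcal/mol, four in five between -3.1 kcal/mol and -1.7 kcal/mol; this step's correction lies at the lower end of that range. With 2.1 kcal/mol taken off, the electronic barrier met the barrier with zero-point energy within 1.0 kcal/mol in at least four of five counted steps; the same serves for a further step of the class. What the median correction gives here, 79.4 kcal/mol, misses the computed 78.4 kcal/mol by 1.0 kcal/mol: inside the margin.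

How often such an estimate holds was counted on some computed cases of the class; for further cases it may hold less often.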